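Start with the drawing. In the methyl member, `C[C:2](=[O:9])[CH:5]=[C:8]=[O:1].FC(F)(F)[C:4]#[CH:7]>>C[c:2]1[o:9][c:4](C(F)(F)F)[cH:7][c:8](=[O:1])[cH:5]1`, a methyl group sits on C2, the carbonyl carbon that holds O9, and C5 links C2 to the ketene carbon C8. On the other partner, `[CH:7]#[C:4]C(F)(F)F`, the trifluoromethyl group sits on C4 and C7 carries the hydrogen. Two bonds form, O9-C4 and C8-C7. The product `C[c:2]1[cH:5][c:8](=[O:1])[cH:7][c:4](C(F)(F)F)[o:9]1` has a six-membered ring. As drawn, C2-C5 rises to a double bond, C4-C7 drops from a triple to a double bond, and O9-C2 and C5-C8 drop to single bonds. The second member starts from `CC(C)O[C:2](=[O:9])[CH:5]=[C:8]=[O:1]`, with an isopropoxy group on C2 in place of the methyl group, and it ends in `CC(C)O[c:2]1[cH:5][c:8](=[O:1])[cH:7][c:4](C(F)(F)F)[o:9]1`. The change sits on C2, which forms neither of the two new bonds and stands next to O9, which forms one of them.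

The forecaster reasoned that the oxygen of the isopropoxy group would push electrons into the C2 carbonyl and on into the ketene. That push should lift the top filled orbital of the ketene and put more electron density on O9. It should then help O9 close onto C4 in an alkyne that the forecaster judged short of electrons. The methyl group was thought to be a weak donor with neither advantage. The forecaster also expected the same push to steady the ketene before any bond forms, and that would cancel part of the gain. The forecaster concluded that the isopropoxy member would have the lower barrier by a margin trimmed in this way.

For the energies, the level is ωB97M-V/def2-TZVP//B3LYP-D3(BJ)/def2-SVP in the gas phase and the energies are given in electronic energy, unless something else is named; a barrier is counted from the separated molecules. The blind forecast that the isopropoxy member would have the lower barrier does not hold: the barrier in electronic energy above the separated molecules at ωB97M-V/def2-TZVP//B3LYP-D3(BJ)/def2-SVP in the gas phase for the methyl member, 22.7 kcal/mol, is lower than that for the isopropoxy member, 25.0 kcal/mol. As for the size of the gap, the blind forecast of 1.5 kcal/mol for the gap by which the isopropoxy member would lie below the other, both barriers taken in electronic energy above the separated molecules at ωB97M-V/def2-TZVP//B3LYP-D3(BJ)/def2-SVP in the gas phase, came out 3.8 kcal/mol too large. Set side by side, the barrier in electronic energy above the separated molecules at ωB97M-V/def2-TZVP//B3LYP-D3(BJ)/def2-SVP in the gas phase of the isopropoxy member lies 2.3 kcal/mol above that of the methyl member. A second pair of numbers comes from the level used for the geometries. The barrier in electronic energy above the separated molecules at B3LYP-D3(BJ)/def2-SVP in the gas phase for the isopropoxy member, 16.7 kcal/mol, is higher than that for the methyl member, 14.7 kcal/mol.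

Where does the step end? The reaction energy in electronic energy between the separate, relaxed molecules of the two sides at ωB97M-V/def2-TZVP//B3LYP-D3(BJ)/def2-SVP in the gas phase for the methyl member, -60.3 kcal/mol, is lower than that for the isopropoxy member, -45.4 kcal/mol.

Turn now to the two transition states. Charges are IAO charges and bond orders are Wiberg bond orders in the IAO basis, at B3LYP-D3(BJ)/def2-SVP. The transition state is early in both members. The two members are about the same in the mean share of their change in bond order that the two forming bonds have made, the charge on C8, the charge on C4, the charge on C7 and the synchronicity, all at the transition state.

That leaves O9, the atom next to the changed group and the one that bonds to C4. The charge on O9 at the transition state of the methyl member, -0.41 e, is more positive than that at the transition state of the isopropoxy member, -0.45 e.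

Does the charge on O9 go along with the barrier here?

In this pair the lower barrier in electronic energy above the separated molecules at ωB97M-V/def2-TZVP//B3LYP-D3(BJ)/def2-SVP in the gas phase goes with the less negative charge on O9 at the transition state.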